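Drawing first: `O=c1o[cH:5][cH:1][cH:7][cH:6]1.Cc1ccc([CH:8]=[CH2:2])cc1>>Cc1ccc([C@H:8]2[C@@H:6]3C(=O)O[C@@H:5]([CH:1]=[CH:7]3)[CH2:2]2)cc1`. In the ring partner `O=c1[cH:6][cH:7][cH:1][cH:5]o1`, C5 sits next to the ring oxygen and C6 next to the carbonyl carbon. In the vinyl partner `[CH2:2]=[CH:8]c1ccc(C)cc1`, C2 is the bare methylene end and C8 carries the 4-methylphenyl group. Two bonds form: C6-C8 and C5-C2. The second member keeps all of this and swaps that group for 2-pyridyl, as in `[CH2:2]=[CH:8]c1ccccn1`. Its ring nitrogen stands next to the ring carbon bonded to C8. So the change sits directly on an atom that gains a bond, and nothing else differs.

From the structures one would expect the ring partner to accept electrons from the alkene. The forecaster reasoned that the barrier should depend on how well the aryl group could feed electrons into the alkene. The forecaster pictured positive charge building at C8 while C2 closed onto C5. A 4-methylphenyl ring was thought to release electrons and to help C8 carry that charge. The forecaster argued that a 2-pyridyl ring would pull density out of the vinyl group and leave C8 less able to carry it. The forecaster concluded that the 4-methylphenyl member would have the lower barrier and put a figure on the gap.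

Barriers are counted from the separated molecules; unless something else is named they are given in electronic energy, in the gas phase, at ωB97M-V/def2-TZVP//B3LYP-D3(BJ)/def2-SVP. The blind forecast that the 4-methylphenyl member would have the lower barrier does not hold: the barrier in electronic energy above the separated molecules at ωB97M-V/def2-TZVP//B3LYP-D3(BJ)/def2-SVP in the gas phase for the 4-methylphenyl member, 18.0 kcal/mol, is higher than that for the 2-pyridyl member, 16.8 kcal/mol. On the size of the gap, the blind forecast of 1.5 kcal/mol for the gap by which the 4-methylphenyl member would lie below the other, both barriers taken in electronic energy above the separated molecules at ωB97M-V/def2-TZVP//B3LYP-D3(BJ)/def2-SVP in the gas phase, came out 2.7 kcal/mol too large. In the calculation, the barrier in electronic energy above the separated molecules at ωB97M-V/def2-TZVP//B3LYP-D3(BJ)/def2-SVP in the gas phase of the 2-pyridyl member lies 1.2 kcal/mol below that of the 4-methylphenyl member.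

Now the two transition states. The group sits on C8, so C6-C8 is the bond to ask about, then C5-C2 at the methylene end. The 4-methylphenyl member has C6-C8 at 2.51 Å and C5-C2 at 1.98 Å at the transition state of the 4-methylphenyl member. The 2-pyridyl member has C6-C8 at 2.48 Å and C5-C2 at 1.99 Å at the transition state of the 2-pyridyl member.

Next, how far each bond has come. The bond orders are of Wiberg's kind, in the IAO basis, at B3LYP-D3(BJ)/def2-SVP. With those orders in hand, the two members are about the same in the C5-C2 distance, the share of its change in bond order that C6-C8 has made and the share of its change in bond order that C5-C2 has made, all at the transition state. Within each member, the two new bonds can be set against each other: at the transition state of the 4-methylphenyl member, C5-C2 is further along than C6-C8, and at the transition state of the 2-pyridyl member, C5-C2 is further along than C6-C8. As for the place on the path, the transition state is early in both members.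

Then the far end of the step, the bridged products. There, the reaction energy in electronic energy between the separate, relaxed molecules of the two sides at ωB97M-V/def2-TZVP//B3LYP-D3(BJ)/def2-SVP in the gas phase for the 4-methylphenyl member, -29.1 kcal/mol, and that for the 2-pyridyl member, -29.6 kcal/mol, are about the same.

A second pair of barriers closes these notes: the barrier in electronic energy above the separated molecules at B3LYP-D3(BJ)/def2-SVP in the gas phase for the 2-pyridyl member, 12.1 kcal/mol, is lower than that for the 4-methylphenyl member, 13.3 kcal/mol.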